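Question: for the step below, what is "the barrier", and which numbers can be quoted for one and the same saddle point?

The reaction as drawn is `c1cc(-c2ccncc2)c[c:8]([N+:1]#[C-:5])c1>>c1cc(-c2ccncc2)c[c:8]([C:5]#[N:1])c1`. On the left, C8 is a carbon of a benzene ring and carries the isocyano group through N1, and the terminal atom C5 is bonded to N1. N1 bears a formal positive charge and C5 a formal negative charge. The benzene ring also carries a pyridine ring, meta to C8 and joined through the pyridine carbon opposite its nitrogen. On the right, C8 carries a cyano group through C5. N1 and C5 stay joined by a triple bond on both sides, and N1 is now the terminal atom. The C8-N1 bond breaks and the C8-C5 bond forms, while the pyridine ring stays as drawn. The step drawn here, read from left to right, is a rearrangement of an isocyanide to a nitrile.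

How high is the saddle point between these two structures? How far does that number move from one kind of energy to the next, and in which direction?

The level is ωB97M-V/def2-TZVP//B3LYP-D3(BJ)/def2-SVP in the gas phase and the energies are given in electronic energy, unless something else is named; a barrier is counted from the reactant at its lowest located minimum. For the bare electronic energy, the calculation places this step at a barrier of 37.2 kcal/mol in electronic energy above the reactant at its lowest located minimum at ωB97M-V/def2-TZVP//B3LYP-D3(BJ)/def2-SVP in the gas phase.

The zero-point energy is the next term: going from electronic energy to electronic energy with zero-point energy at B3LYP-D3(BJ)/def2-SVP in the gas phase lowers the barrier, counted from the reactant at its lowest located minimum, by 1.7 kcal/mol. With this term included, the step has a barrier of 35.5 kcal/mol in electronic energy with zero-point energy above the reactant at its lowest located minimum at ωB97M-V/def2-TZVP//B3LYP-D3(BJ)/def2-SVP in the gas phase.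

Enthalpy comes next, and going from electronic energy to enthalpy at B3LYP-D3(BJ)/def2-SVP in the gas phase lowers the barrier, counted from the reactant at its lowest located minimum, by 1.8 kcal/mol. The step then stands at a barrier of 35.4 kcal/mol in enthalpy above the reactant at its lowest located minimum at ωB97M-V/def2-TZVP//B3LYP-D3(BJ)/def2-SVP in the gas phase.

The free energy of activation is the difference in Gibbs free energy between the transition state and the reactant at a given temperature and standard state. For the harmonic treatment, going from electronic energy to free energy (harmonic, 1 atm) at B3LYP-D3(BJ)/def2-SVP in the gas phase lowers the barrier, counted from the reactant at its lowest located minimum, by 1.4 kcal/mol. The computed value is a barrier of 35.7 kcal/mol in free energy (harmonic, 1 atm) above the reactant at its lowest located minimum at ωB97M-V/def2-TZVP//B3LYP-D3(BJ)/def2-SVP in the gas phase.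

The treatment of the low modes is the next choice, and going from electronic energy to free energy (low modes after Grimme, 1 atm) at B3LYP-D3(BJ)/def2-SVP in the gas phase lowers the barrier, counted from the reactant at its lowest located minimum, by 1.5 kcal/mol. This gives the step a barrier of 35.7 kcal/mol in free energy (low modes after Grimme, 1 atm) above the reactant at its lowest located minimum at ωB97M-V/def2-TZVP//B3LYP-D3(BJ)/def2-SVP in the gas phase.

The standard state comes last. With the harmonic treatment, the step has a barrier of 35.7 kcal/mol in free energy (harmonic, 1 M) above the reactant at its lowest located minimum at ωB97M-V/def2-TZVP//B3LYP-D3(BJ)/def2-SVP in the gas phase. With the low modes after Grimme, it has a barrier of 35.7 kcal/mol in free energy (low modes after Grimme, 1 M) above the reactant at its lowest located minimum at ωB97M-V/def2-TZVP//B3LYP-D3(BJ)/def2-SVP in the gas phase.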